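What does this chlorinated ring do in this step, and how much does its barrier depend on the kind of calculation?

Good question, and the answer starts with what sits on the reacting atoms in the drawing: `Cl[C:3]1=[C:8](C2OCCO2)[O:1][C:6](=[O:5])[C:7]1=[O:10]>>[O+:5]#[C-:6].Cl[C:3]([C:8](C1OCCO1)=[O:1])=[C:7]=[O:10]`.

The step drawn here, read from left to right, is a loss of carbon monoxide from a furan-2,3-dione to an alpha-oxoketene.

The reactant is built on one five-membered ring of four carbons and one oxygen. Walk round that ring from its oxygen. O1 is bonded to C6 and to C8. C6 carries the carbonyl oxygen O5 and is joined to C7, which carries a second carbonyl oxygen, O10. The two carbonyl carbons therefore sit side by side in the ring. C7 is joined to C3, and C3 bears the chlorine. C3 is tied to C8 by the one carbon-carbon double bond of the ring. C8 bears the other substituent, a dioxolane ring attached through the carbon between its two oxygens. None of the five atoms of the central ring carries a hydrogen.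

Now the changes, as the two sides of the drawing show them. Two bonds break, O1-C6 and C6-C7, and these are the two ring bonds at C6. C6 departs with O5 as carbon monoxide, and C6-O5 rises to a triple bond. The ring is now open. O1 stays on C8, where O1-C8 rises to a double bond, the carbonyl of a ketone. C3-C8 drops to a single bond. C7-C3 rises to a double bond, which gives the new ketene unit with O10 at its end. The C7-O10 bond is drawn double on both sides. The chlorine stays on C3, and the dioxolane ring stays on C8, with none of its bonds among those that change.

Electronic energies in the gas phase, barriers from the reactant at its lowest located minimum; both levels on geometries from B3LYP-D3(BJ)/def2-SVP.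

30.7 kcal/mol at B3LYP/def2-SVP, 30.1 kcal/mol at B3LYP-D3(BJ)/def2-SVP: this step's barrier moves by -0.6 kcal/mol between the two.

That move has a median of -0.5 kcal/mol in its class (219 steps computed alike) and runs from -1.0 kcal/mol to -0.2 kcal/mol in eight of ten: this step lies inside that span.

The class's median move, -0.5 kcal/mol, is small: what counts on a next step of this class computed alike is the allowance: the barrier at B3LYP/def2-SVP with the median added came within 0.5 kcal/mol of the barrier at B3LYP-D3(BJ)/def2-SVP in eight of ten or more of these steps.

This step's own sum, 30.2 kcal/mol, misses its barrier at B3LYP-D3(BJ)/def2-SVP by 0.1 kcal/mol: within the allowance.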